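Bonds to settle, by label: in `C[C:1]#[N+:6][CH2-:9].C[C:5](C)=[N:7]CC#N>>C[C:1]1=[N:6][CH2:9][N:7](CC#N)[C:5]1(C)C` the two to make are C1-C5 and C9-N7, and no bond is drawn as lost entirely. As drawn, from left to right, this step is a 1,3-dipolar cycloaddition of a nitrile ylide to an imine.

Left side, the ylide `[CH2-:9][N+:6]#[C:1]C`: a chain of C1, N6 and C9. C1 carries a methyl group and is triple-bonded to N6, which has the formal plus charge. C9 is a methylene end with the formal minus charge. Its partner is the imine `C[C:5](C)=[N:7]CC#N`, with C5 doubly bonded to N7. C5 carries two methyl groups, and N7 carries a cyanomethyl group, a methylene linked to a cyano group.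

Right side, one neutral molecule, `C[C:1]1=[N:6][CH2:9][N:7](CC#N)[C:5]1(C)C`, a five-membered ring with two nitrogens in it. Its atoms in order are C1, N6, C9, N7 and C5. C5-N7 drops to a single bond. The triple bond of the ylide is a double bond in the ring, and both formal charges are gone. In the product C1 holds its methyl group, C5 and a double bond to N6. C5 holds C1, N7 and two methyl groups. C9 is a methylene between N6 and N7, and N7 is bonded to three carbons: C5, C9 and the methylene of the cyanomethyl group.

Electronic energies in the gas phase are used throughout; reaction energies are differences between the separate, relaxed molecules of the two sides; only the level of the energy changes: the geometries are those of B3LYP-D3(BJ)/def2-SVP. At M06-2X/def2-TZVP this step's reaction energy is -64.4 kcal/mol; at ωB97M-V/def2-TZVP it is -67.2 kcal/mol: the reaction energy shifts by -2.8 kcal/mol. Within the class, over 45 counted steps, the shift has its median at -2.6 kcal/mol; -3.1 kcal/mol to -2.2 kcal/mol holds eight of ten; this step is among those counted and lies inside that span. For a further step of this class, the reaction energy at ωB97M-V/def2-TZVP is estimated as the one at M06-2X/def2-TZVP less 2.6 kcal/mol, with a margin of 0.5 kcal/mol, that span's farthest reach from its median; that margin is on the change of level alone. This step by the rule: -64.4 kcal/mol less 2.6 kcal/mol comes to -67.0 kcal/mol; at ωB97M-V/def2-TZVP the calculation gives -67.2 kcal/mol; the difference, 0.2 kcal/mol, is inside the margin.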